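`O[CH:4]([CH:8]=[O:7])[CH:3]1[CH2:11][CH:10]1[NH2:2]>>O/[CH:4]=[CH:8]/[OH:7].[H]/[N:2]=[CH:10]/[CH:3]=[CH2:11]`

Which atom of the aldehyde group C8-O7 ends the climb to the transition state with the greatest added negative charge?

As drawn, the reactant `O[CH:4]([CH:8]=[O:7])[CH:3]1[CH2:11][CH:10]1[NH2:2]` is a three-membered carbon ring of C3, C10 and C11. C10 bears the amino group and C3 bears a side chain in which C4 holds a hydroxyl group and the aldehyde group. H2-N2 breaks and O7-H2 forms. C10-C11 breaks, which opens the ring, and C4-C3 breaks, which frees the side chain. The products are the enediol `O/[CH:4]=[CH:8]/[OH:7]` and the unsaturated imine `[H]/[N:2]=[CH:10]/[CH:3]=[CH2:11]`.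

Two molecules come out of one, and at the product end of the path the product molecules lie side by side in one complex.

In e, and in the order reactant end of the path, transition state, product end, the named atoms bear these IAO charges, at B3LYP-D3(BJ)/def2-SVP: H2 0.25, 0.30, 0.33; N2 -0.54, -0.35, -0.40; C10 -0.03, 0.09, 0.07; C11 -0.28, -0.34, -0.22; C3 -0.14, -0.13, -0.17; C4 0.06, -0.04, 0.00; C8 0.25, 0.13, -0.02; O7 -0.40, -0.55, -0.51.

O7 is the oxygen of the aldehyde group, double-bonded to C8 in the reactant and the atom that receives H2. In the calculation, among the named atoms O7 has become more negative by 0.15 e on the way to the transition state, more than any other.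

N2 is the nitrogen of the amino group on ring carbon C10, and it is the atom that gives up H2. For this atom the computed result is that among the named atoms N2 has become more positive by 0.19 e on the way to the transition state, more than any other.

Both atoms sit at the ends of the chain of reacting atoms, which closes through H2 to a ring of eight atoms at the transition state. Over that chain, most of the shift in charge on the named atoms is done by the transition state.

Reactant end of the path, transition state, product end: in that order, the Wiberg orders (IAO basis, at B3LYP-D3(BJ)/def2-SVP) of the bonds that change: O7-H2 0.00, 0.12, 0.73; H2-N2 0.92, 0.76, 0.15; C10-C11 0.98, 0.25, 0.02; C4-C3 0.98, 0.35, 0.00; C10-N2 1.02, 1.54, 1.88; C3-C11 0.98, 1.42, 1.89; C4-C8 0.95, 1.33, 1.78; C8-O7 1.89, 1.48, 1.07.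

Two of the bonds that form or break hold H2, one to the amino nitrogen and one to the aldehyde oxygen. The other two join carbon to carbon, one inside the three-membered ring and one between that ring and the side chain. Across these four, the synchronicity at the transition state is 0.61: it is counted only over the bonds that form or break (O7-H2, H2-N2, C10-C11 and C4-C3), not over those that only change their order, and 1 would mean that all of them have gone through the same share of their change in bond order.

For the fragmentation of the aminocyclopropane ring with transfer of H2 to the aldehyde oxygen, the calculation gives a 68.7 kcal/mol barrier in electronic energy above the minimum at the reactant end of the path at ωB97M-V/def2-TZVP//B3LYP-D3(BJ)/def2-SVP in the gas phase.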